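`CO[C@H:1]1[CH:6]=[C:9](C=O)[C:7]1=O`

A methoxy group on C1, a formyl group on C9 and a carbonyl oxygen on C7 are the groups that stand on the reacting atoms in `CO[C@H:1]1[CH:6]=[C:9](C=O)[C:7]1=O>>CO/[CH:1]=[CH:6]\[C:9](C=O)=[C:7]=O`.

What is the reactant? It is a carbon ring of four atoms, with one ketone and one carbon-carbon double bond in the ring. Going round it, C1 is joined to C6, C6 to C9 by the double bond, C9 to C7, and C7 back to C1. C1 carries the methoxy oxygen and one hydrogen, and it is drawn with a defined configuration. C6 carries one hydrogen. C9 carries the formyl group. C7 carries its carbonyl oxygen and nothing else beyond its two ring neighbours.

What is the product? It is an open chain with no ring. The methoxy group stands on C1 at one end, and C1 is double bonded to C6. C6 is singly bonded to C9. C9 keeps the formyl group and is double bonded to C7. C7 is double bonded to its oxygen as well, so this carbon has two double bonds.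

As drawn, from left to right, this step is an electrocyclic ring opening of a cyclobutenone to a vinylketene.

Which bonds change? C7-C1 breaks, and it is the one bond lost in the step. No pair of atoms that stands apart in the reactant becomes bonded in the product. C7-C9 rises to a double bond. C6-C1 rises to a double bond. C9-C6 drops to a single bond.

What stands on the two ends of the breaking bond? One end is C1, with its methoxy group and its hydrogen. The other end is C7, the carbonyl carbon.

Where is the formyl group in all this? It stands on C9, which is bonded to both C7 and C6 in reactant and product alike. It therefore sits next to the breaking bond and on neither of its ends. Its own carbon-oxygen double bond appears unchanged on both sides of the reaction as drawn.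

How far a bond has come means the share that it has made of its change in Wiberg bond order between the path's two ends; energies are electronic, at B3LYP-D3(BJ)/def2-SVP, in the gas phase, counted from the minimum at the reactant end of the path.

The barrier comes to 27.8 kcal/mol, the reaction energy to -19.0 kcal/mol.

The saddle point has C7-C1 at 2.06 Å (bond order 0.44).

The breaking bond has come 52% of its way at the saddle point; the 632 steps of its class computed alike show a median of 59%, eight of ten between 56% and 63%: this step lies under the lower end of that span.

Cut in two at their median reaction energy, -1.5 kcal/mol, these steps part so: the half with the lower reaction energies has its saddle points at a median of 58%, the other half at 60%: in this class the bonds have come less far at the saddle points of the steps with the lower reaction energies; this step is of the half with the lower reaction energies.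

Taken class by class, 87 classes computed alike: the classes' saddle points lie at a median of 27% in the third with the most downhill median reaction energies (-107.9 kcal/mol to -31.5 kcal/mol), 39% in the middle third, 51% in the third at the uphill end (-9.5 kcal/mol to +39.7 kcal/mol); this step's class, at -1.5 kcal/mol, belongs to the last third; for related steps textbooks know this direction, the more downhill the earlier the saddle point, as the Hammond postulate.

A next step of this step's class has 4 points to allow for around the class's median: eight of ten or more of its steps keep within that; less far the lower that next step's reaction energy.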